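Notes on the nitrile sulfide plus bromoacetylene cycloaddition. Start with the drawing. In `c1cc([C:2]#[N+:4][S-:1])ccc1C1CC1` the chain runs from the aryl ring through C2 and N4 to S1. C2 carries the ring, which has a cyclopropyl group at its para position. N4 carries the formal positive charge, S1 carries the formal negative one, and C2-N4 is drawn as a triple bond. S1 has nothing else on it. The partner is `Br[C:5]#[CH:3]`: C5 carries the bromine, C3 carries the hydrogen, and C5-C3 is drawn as a triple bond. The groups beside the reacting atoms are therefore the aryl ring at C2 and the bromine at C5. Each end of the three-atom unit has to find one alkyne carbon.

Either alkyne carbon can go to either end, and that is the fork. On the substituted carbon at sulfur path, S1-C5 forms and C2-C3 forms. The product is `Br[c:5]1[cH:3][c:2](-c2ccc(C3CC3)cc2)[n:4][s:1]1`, with the bromine on the ring carbon next to sulfur and the aryl ring on the ring carbon next to nitrogen. On the substituted carbon at carbon path, S1-C3 forms and C2-C5 forms. The product is `Brc1csnc1-c1ccc(C2CC2)cc1`, with the bromine-bearing carbon right beside the aryl-bearing carbon and a hydrogen on the ring carbon next to sulfur. Either way two new bonds close a five-membered ring of sulfur, nitrogen and three carbons.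

What would one read into this before any calculation? The forecaster reasoned that the aryl ring and the bromine would be pushed against each other across a short forming carbon-carbon bond on the substituted carbon at carbon path, and that this would raise the barrier there. The forecaster argued that a soft sulfur end could approach the bromine-bearing carbon favorably. It thought that the bromine would sit easily beside the large sulfur, since the forming sulfur-carbon bond would be long. The forecaster judged that bromine would be only a mild electronic perturbation. The forecaster expected that the substituted carbon at sulfur path would have the lower barrier.

The level is ωB97M-V/def2-TZVP//B3LYP-D3(BJ)/def2-SVP in the gas phase and the energies are given in electronic energy, unless something else is named; a barrier is counted from the separated molecules. On the barriers, the blind forecast that the substituted carbon at sulfur path would have the lower barrier does not hold: the barrier in electronic energy above the separated molecules at ωB97M-V/def2-TZVP//B3LYP-D3(BJ)/def2-SVP in the gas phase on the substituted carbon at carbon path, 11.2 kcal/mol, and that on the substituted carbon at sulfur path, 12.0 kcal/mol, are about the same. Set directly side by side, the barrier in electronic energy above the separated molecules at ωB97M-V/def2-TZVP//B3LYP-D3(BJ)/def2-SVP in the gas phase of the substituted carbon at sulfur path and that of the substituted carbon at carbon path lie 0.8 kcal/mol apart, which counts as about the same. The substituted carbon at carbon path and the substituted carbon at sulfur path lie too close to name a winner.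

Now the transition states. By bond order is meant the Wiberg bond order in the IAO basis, by charge the IAO charge, at B3LYP-D3(BJ)/def2-SVP. Where on the path does the saddle point sit? The transition state is early in both paths. Then the two new bonds of each path, taken as a pair. At the transition state of the substituted carbon at carbon path, S1-C3 and C2-C5 are about equally far along. At the transition state of the substituted carbon at sulfur path, S1-C5 and C2-C3 are about equally far along. What the two saddle points share goes in one line: the two paths are about the same in the mean share of their change in bond order that the two forming bonds have made, the charge on C2 and the charge on S1, all at the transition state. Synchronicity gets its own line: the synchronicity at the transition state of the substituted carbon at carbon path, 0.89, is smaller than that at the transition state of the substituted carbon at sulfur path, 0.99.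

The alkyne carbons give the other contrast. C2 meets C5 and S1 meets C3 in one orientation, whose alkyne carbons carry a charge of -0.22 e on C5 at the transition state of the substituted carbon at carbon path and a charge of -0.20 e on C3. C2 meets C3 and S1 meets C5 in the other orientation, whose alkyne carbons carry a charge of -0.26 e on C3 at the transition state of the substituted carbon at sulfur path and a charge of -0.17 e on C5.

Now the full reaction: the reaction energy in electronic energy between the separate, relaxed molecules of the two sides at ωB97M-V/def2-TZVP//B3LYP-D3(BJ)/def2-SVP in the gas phase on the substituted carbon at carbon path, -89.2 kcal/mol, and that on the substituted carbon at sulfur path, -89.7 kcal/mol, are about the same. For the level behind the geometries, the barrier in electronic energy above the separated molecules at B3LYP-D3(BJ)/def2-SVP in the gas phase on the substituted carbon at carbon path, 7.7 kcal/mol, and that on the substituted carbon at sulfur path, 8.1 kcal/mol, are about the same.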